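Which bonds have to be made and broken in `[BH3-:5][NH3+:8].c1ccc(/[N:6]=[CH:3]/C2CC2)cc1>>[BH2:5][NH2:8].c1ccc([NH:6][CH2:3]C2CC2)cc1`, and what barrier does the calculation give for that step?

H8-N6 and H5-C3 are the two bonds to make, and H8-N8 and B5-H5 are the two to break. As drawn, from left to right, this step is a transfer of two hydrogens from an amine borane to an imine.

Take the two molecules one at a time. The left-hand molecule, `[BH3-:5][NH3+:8]`, is a boron atom and a nitrogen atom joined by a single bond. B5 carries three hydrogens, H5 among them, and a formal negative charge. N8 carries three hydrogens, H8 among them, and a formal positive charge. Neither atom bears any other group.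

The right-hand molecule, `[CH:3](=[N:6]\c1ccccc1)/C1CC1`, has a double bond between C3 and N6. N6 bears a phenyl ring. C3 bears one hydrogen and a cyclopropyl ring, a three-membered ring of carbons. No bond of either ring stands among the changes in this step.

Now follow each hydrogen. H8 starts on nitrogen N8 and ends on nitrogen N6: H8-N8 breaks and H8-N6 forms. H5 starts on boron B5 and ends on carbon C3: B5-H5 breaks and H5-C3 forms. C3-N6 drops to a single bond.

The products are `[BH2:5][NH2:8]` and `c1ccc([NH:6][CH2:3]C2CC2)cc1`. In the first, B5 and N8 each bear two hydrogens, and the formal charges are gone. In the second, N6 has gained H8 and keeps its phenyl ring, while C3 has gained H5 and keeps its cyclopropyl ring.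

Gas phase, electronic energies, barriers from the separated molecules; the geometries come from B3LYP-D3(BJ)/def2-SVP. At B3LYP-D3(BJ)/def2-SVP this step's barrier is 3.5 kcal/mol, at B3LYP-D3(BJ)/def2-TZVP 8.2 kcal/mol: a move by +4.7 kcal/mol. Its class, 44 steps computed alike, has a median of +4.4 kcal/mol for that change, with eight of ten from +4.1 kcal/mol to +5.1 kcal/mol: this step lies inside that span. What to allow for on a next step of this class computed alike: 0.7 kcal/mol around the barrier at B3LYP-D3(BJ)/def2-SVP with the class's median added, as in eight of ten or more of these steps. For this step too the sum came within the allowance: 7.9 kcal/mol, 0.3 kcal/mol from its barrier at B3LYP-D3(BJ)/def2-TZVP.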